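How high is the barrier of this step, and what do I allow for on the next step of its kind?

Start with what is drawn: `Cc1ccc([N:1]([C:2](C)=[O:6])[SiH3:3])cc1>>Cc1ccc(/[N:1]=[C:2](\C)[O:6][SiH3:3])cc1`. On the left stands one molecule, an amide, `C[C:2](=[O:6])[N:1]([SiH3:3])c1ccc(C)cc1`. Its nitrogen, N1, carries three groups: a para-tolyl ring, the acetyl carbon C2 and a silyl group whose silicon is Si3. Next to N1, C2 carries a methyl group and a double bond to O6, and O6 has no other neighbour. Si3 bears three hydrogens, and N1 is its fourth neighbour.

The step drawn here, read from left to right, is a 1,3-shift of a silyl group from nitrogen to oxygen.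

Now take the four atoms N1, C2, O6 and Si3 in turn, reading from left to right. The Si3-N1 bond breaks, and the Si3-O6 bond forms. N1-C2 rises to a double bond, and C2-O6 drops to a single bond. The three hydrogens on Si3 take no part in these changes, and neither do the methyl group on C2 or the para-tolyl ring on N1. One molecule goes in and one comes out, with the same atoms on both sides and no partner anywhere in the step.

The product is `C/[C:2](=[N:1]\c1ccc(C)cc1)[O:6][SiH3:3]`, a silyl imidate. N1 now bears the para-tolyl ring and its double bond to C2, while O6 links C2 to Si3.

Counted from the reactant at its lowest located minimum: electronic energies, gas phase, geometries from B3LYP-D3(BJ)/def2-SVP throughout. This step's barrier reads 11.3 kcal/mol at M06-2X/def2-TZVP and 10.9 kcal/mol at ωB97M-V/def2-TZVP, a move by -0.4 kcal/mol. The class's own record, 137 steps computed alike: a median move of -1.3 kcal/mol, eight of ten from -1.7 kcal/mol to -0.6 kcal/mol: this step lies over the upper end of that span. What to allow for on a next step of this class computed alike: 0.7 kcal/mol around the barrier at M06-2X/def2-TZVP with the class's median added, as in eight of ten or more of these steps. For this step the sum is 10.0 kcal/mol and the barrier at ωB97M-V/def2-TZVP 10.9 kcal/mol: 0.9 kcal/mol apart, outside the allowance; taken as it is, the barrier at M06-2X/def2-TZVP misses that at ωB97M-V/def2-TZVP by 0.4 kcal/mol; this step is one of the 137 steps counted.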